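Which bonds have to be made and broken in `O=C1CCC[CH:9]=[C:10]1F.C[C:1](=[O:4])[O:7][OH:6]>>O=C1CCC[C@H:9]2[C@:10]1(F)[O:6]2.C[C:1]([OH:4])=[O:7]`?

C9-O6, C10-O6 and H6-O4 have to be made, while O6-H6 and O6-O7 have to be broken. As drawn, from left to right, this step is an epoxidation of an alkene by a peracid (the Prilezhaev reaction). The alkene partner is a ketone in a six-membered ring, with a fluorine on the ring carbon next to the carbonyl carbon. C9 and C10 are the two alkene carbons: C10 bears the fluorine and is bonded to the carbonyl carbon, and C9 bears one hydrogen and a methylene group of the ring. The other molecule on the left is peracetic acid: C1 carries a methyl group, a double bond to O4 and a single bond to O7, and the chain runs on from O7 through O6 to H6. On the right, O6 has passed from O7 to the alkene carbons, bridging C9 and C10, and C9-C10 drops to a single bond. One product is an epoxide, a three-membered ring of two carbons and one oxygen fused to the six-membered ring. C10 now has four neighbours: the fluorine, O6, C9 and the carbonyl carbon. The other product is acetic acid: H6 passes from O6 to O4, C1-O4 drops to a single bond, and O7-C1 rises to a double bond.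

The energies are electronic, in the gas phase; reaction energies are differences between the separate, relaxed molecules of the two sides; the two levels differ in how the energy is computed, not in the structures: the geometries are those of B3LYP-D3(BJ)/def2-SVP. This step's reaction energy reads -49.0 kcal/mol at B3LYP-D3(BJ)/def2-SVP and -45.5 kcal/mol at B3LYP-D3(BJ)/def2-TZVP; that is a shift of +3.5 kcal/mol. Within the class, over 503 counted steps, the shift has its median at +2.8 kcal/mol; +2.3 kcal/mol to +3.4 kcal/mol holds eight of ten; among those counted, this step lies over that span. On a further step of the class, add 2.8 kcal/mol to the value at B3LYP-D3(BJ)/def2-SVP, and the result estimates that step's reaction energy at B3LYP-D3(BJ)/def2-TZVP, allowing 0.6 kcal/mol, as far as that span reaches from the median; the margin tells how well the one level can stand in for the other in this class, not how accurate either is. This step by the rule: -49.0 kcal/mol plus 2.8 kcal/mol comes to -46.2 kcal/mol, against -45.5 kcal/mol at B3LYP-D3(BJ)/def2-TZVP, 0.7 kcal/mol away, outside the margin.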